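`C[C:8](=[CH2:7])[C:5](C)=[N+:4]=[N-:6]`

What stays the same in both reactions is the reacting chain: a methylene end C7, doubly bonded to C8, which bears a methyl group; then C5, bonded to C8 and carrying the nitrogen pair N4 and N6. Take the methyl member, drawn with labels on the reacting atoms: `C[C:8](=[CH2:7])[C:5](C)=[N+:4]=[N-:6]>>C[C:8]1=[C:5](C)[N:4]=[N:6][CH2:7]1`. Read it from left to right with me. C7-N6 forms, and this is the one new bond in the drawing. The product is a five-membered ring of C7, C8, C5, N4 and N6. Along the way, C7-C8 and C5-N4 drop to single bonds and C8-C5 rises to a double bond.

Now the one change. The second member is `[CH2:7]=[C:8](C)[C:5](=[N+:4]=[N-:6])c1cccc(Cl)c1`, with a 3-chlorophenyl group on C5 where the first has a methyl group. Where does that put the group? Look at the neighbours of C5: they are C8 and N4. Neither of them gains a bond, and C5 gains none either. The varied group therefore sits further off from the new bond, on the atom at the middle of the chain.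

So you have questions to put. Does a change at that distance touch the barrier? Does it touch the transition state? Does it touch the place where the step ends?

Start with the barrier. What follows is electronic energy at ωB97M-V/def2-TZVP on geometries from B3LYP-D3(BJ)/def2-SVP in the gas phase, with each barrier counted from the reactant at its lowest located minimum, wherever nothing else is named. Going from the methyl member to the 3-chlorophenyl member lowers the barrier in electronic energy above the reactant at its lowest located minimum at ωB97M-V/def2-TZVP//B3LYP-D3(BJ)/def2-SVP in the gas phase by 1.2 kcal/mol, from 26.0 kcal/mol to 24.8 kcal/mol.

Next, turn to the transition state of each member, and judge for yourself what you see there. The bond orders are of Wiberg's kind, in the IAO basis and the charges are IAO charges, at B3LYP-D3(BJ)/def2-SVP. The transition state is early in both members. The one bond that forms is the natural place to look. How far has C7-N6 come in each member, and what charge stands on its carbon end? The two members are about the same in the share of its change in bond order that C7-N6 has made and the charge on C7, all at the transition state.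

And the nitrogen end of that bond, what charge does it carry? The calculation has N6 with a charge of -0.10 e at the transition state of the methyl member, and N6 with a charge of -0.08 e at the transition state of the 3-chlorophenyl member.

Where does each step end, once the ring has closed? The reaction energy in electronic energy between the reactant and the product, each at its lowest located minimum at ωB97M-V/def2-TZVP//B3LYP-D3(BJ)/def2-SVP in the gas phase for the methyl member, -16.3 kcal/mol, and that for the 3-chlorophenyl member, -16.5 kcal/mol, are about the same.

Take one pair of barriers from the geometry calculation, and set it beside the pair you saw at the start. The barrier in electronic energy above the reactant at its lowest located minimum at B3LYP-D3(BJ)/def2-SVP in the gas phase for the 3-chlorophenyl member, 23.8 kcal/mol, is lower than that for the methyl member, 25.7 kcal/mol.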